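`C[Si](C)(C)[C:6]1=[CH:7][CH2:8]C[CH2:9]1>>C[Si](C)(C)[C:6]1=[CH:9]C[CH:8]=[CH:7]1.[H][H]`

`FC(F)(F)[C:6]1=[CH:7][CH2:8]C[CH2:9]1>>FC(F)(F)[C:6]1=[CH:9]C[CH:8]=[CH:7]1.[H][H]`

The pair shown is made of two reactions of a single class: from left to right as drawn, a loss of dihydrogen from a five-membered ring (a 1,4-elimination across the ring) each time.

Both reactions are built on the same five-membered carbon ring, with the same labelled ring atoms C6, C7, C8 and C9. The left-hand side of the trimethylsilyl member and of the trifluoromethyl member holds one molecule, a ring with one carbon-carbon double bond, between C7 and C6. The right-hand side holds two molecules: dihydrogen and a ring with two carbon-carbon double bonds. In both members, H8-H9 forms, while H8-C8 and C9-H9 break. C8-C7 rises to a double bond, as does C6-C9, and C7-C6 drops to a single bond. The one group changed is the substituent on C6: trimethylsilyl in one member, trifluoromethyl in the other. On each side the group is bonded to C6, an atom of both C7-C6 and C6-C9. C6 separates it from C9, which carries H9 on the left-hand side; C6 and C7 separate it from C8, which carries H8 there.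

Reactants and products keep the structures optimised at B3LYP-D3(BJ)/def2-SVP, at whichever level their energy is computed; what is compared throughout is the electronic reaction energy in the gas phase; two reaction energies within 1.0 kcal/mol of each other are too close to call; otherwise the more negative one is named as the lower; both reaction energies are defined alike: the difference between the separate, relaxed molecules of the two sides, with the left-hand side subtracted.

Taken at B3LYP-D3(BJ)/def2-SVP, the reaction energy is 32.6 kcal/mol in the trimethylsilyl member's case and 33.7 kcal/mol in the trifluoromethyl member's; the two differ by 1.1 kcal/mol, with the trimethylsilyl member the lower.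

The reaction energies at B3LYP-D3(BJ)/def2-TZVP are 29.9 kcal/mol (the trimethylsilyl member) and 30.9 kcal/mol (the trifluoromethyl member); the two differ by 1.0 kcal/mol: too close to call.

The trifluoromethyl member's reaction energy less the trimethylsilyl member's equals the energy of an exchange on paper, in which the trifluoromethyl member's reaction runs forwards and the trimethylsilyl member's backwards.

From B3LYP-D3(BJ)/def2-SVP to B3LYP-D3(BJ)/def2-TZVP, -2.7 kcal/mol is the shift of the trimethylsilyl member's reaction energy and -2.8 kcal/mol that of the trifluoromethyl member's; the difference between the two changes by 0.1 kcal/mol, from +1.1 kcal/mol to +1.0 kcal/mol.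

Within the class (213 counted pairs from 178 reactions), by size, reaction energies shift by 1.0 kcal/mol in the median and differences change by 0.1 kcal/mol; eight in ten differences change by no more than 0.2 kcal/mol; a lower member can be named at B3LYP-D3(BJ)/def2-SVP in 88 pairs: at B3LYP-D3(BJ)/def2-TZVP the same member is lower in 85, the other in none, and the call is too close in 3; this pair is part of that count.

For one more pair from the class, carry the difference at B3LYP-D3(BJ)/def2-SVP over unchanged; eight times out of ten the difference at B3LYP-D3(BJ)/def2-TZVP lies within 0.2 kcal/mol of that; the ranking is kept in 85 of 88 ranked pairs; for a single reaction energy the median shift is 1.0 kcal/mol, two times the difference's 0.1 kcal/mol or more; agreement between the two settings is counted; the accuracy of either level is a separate matter.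

This pair: a change of 0.1 kcal/mol in the difference, within the 0.2 kcal/mol that covers eight pairs in ten; the ranking that can be given at B3LYP-D3(BJ)/def2-SVP, with the trimethylsilyl member lower, is too close to call at B3LYP-D3(BJ)/def2-TZVP.

How often such an estimate holds was counted on some computed cases of the class; for further cases it may hold less often.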